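`N#CC[N:4]=[N+:6]=[N-:3].COC[C:7]#[CH:5]`

Notes to self on the azide plus alkyne case. On seeing the structures, the forecaster thought of a dipolar cycloaddition that closes a triazole ring with the two substituents on neighbouring ring atoms. As drawn, N4 carries the cyanomethyl group and C7 carries the methoxymethyl group, C5 is the terminal alkyne carbon with its hydrogen, and N3 is the free end of the azide. Two new bonds are needed: N4-C7 forms and N3-C5 forms, and that closes a five-membered ring.

For the barrier, the forecaster reasoned that the cyano group should pull electron density away from the azide and help a bit. It reasoned that the methoxymethyl group would do little for the alkyne. The forecaster judged neither molecule to be strongly activated, so it expected a barrier typical of an uncatalysed thermal reaction of this kind. The forecaster thought that putting the two substituents side by side would add a penalty.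

For the geometry, the forecaster expected the two new bonds to develop nearly evenly but with a difference. It reasoned that the terminal carbon should be easier to reach, and it mistook the free azide nitrogen for the more nucleophilic end, which in an azide is the substituted nitrogen. The contact of the terminal carbon and the free nitrogen was therefore expected to be the shorter one, and the contact between the two substituted atoms was expected to be the longer one. The forecaster pictured both partners as still mostly intact at the saddle point, with the azide and the alkyne only partly bent, and it concluded that the transition state would be early.

Now the calculation, item by item. Names to keep straight: partner A is `N#CC[N:4]=[N+:6]=[N-:3]`, which bears N3, N4 and N6, and partner B is `[CH:5]#[C:7]COC`, which bears C5 and C7. Starting with geometry, the optimised saddle point has N4-C7 measuring 2.20 Å at the transition state. On that contact, the forecast of 2.30 Å for N4-C7 came out 0.10 Å too long, which counts as a hit. The other contact is N3-C5 measuring 2.18 Å. The forecast of 2.15 Å for N3-C5 came out 0.03 Å too short, which counts as a hit. For reference, the finished ring shows N4-C7 measuring 1.37 Å at the product end of the path and N3-C5 measuring 1.36 Å. The saddle point is characterised by a single imaginary frequency of 417i cm-1.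

A convention to fix for what comes next: by bond order is meant the Wiberg bond order in the IAO basis, by charge the IAO charge, at B3LYP-D3(BJ)/def2-SVP. At the saddle point I find N4-C7 with a bond order of 0.25 at the transition state and N3-C5 with a bond order of 0.30. The other two bonds on my list come out as N6-N3 with a bond order of 2.14 and C7-C5 with a bond order of 2.55. Turned into progress, the two forming bonds have made 21% of their change in bond order on average. Regarding where the saddle point lies on the path, the blind forecast that the transition state would be early holds: this is an early transition state. Also worth noting is a synchronicity of 0.96 at the transition state, and along the path the bonds change in one stage. Charge flow between the molecules: partner A has taken up 0.03 e of charge at the transition state.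

Energies. Convention for these: the level is ωB97M-V/def2-TZVP//B3LYP-D3(BJ)/def2-SVP in the gas phase and the energies are given in electronic energy, unless something else is named; a barrier is counted from the complex of the two partners. Splitting the saddle point into its parts, it takes 18.2 kcal/mol of electronic energy to distort partner A into its transition-state shape at B3LYP-D3(BJ)/def2-SVP in the gas phase. The alkyne side needs 7.4 kcal/mol of electronic energy to distort partner B into its transition-state shape at B3LYP-D3(BJ)/def2-SVP in the gas phase. Set against these stands an electronic interaction energy of -17.1 kcal/mol between the two distorted partners at the transition state at B3LYP-D3(BJ)/def2-SVP in the gas phase. The whole step ends with a reaction energy of -70.1 kcal/mol in electronic energy between the minima at the two ends of the path at ωB97M-V/def2-TZVP//B3LYP-D3(BJ)/def2-SVP in the gas phase. A check with another functional yields a 23.2 kcal/mol barrier in electronic energy above the complex of the two partners at M06-2X/6-311+G(d,p)//B3LYP-D3(BJ)/def2-SVP in the gas phase. The number to remember for this step is a 22.0 kcal/mol barrier in electronic energy above the complex of the two partners at ωB97M-V/def2-TZVP//B3LYP-D3(BJ)/def2-SVP in the gas phase. As to that height, the blind forecast of 28.0 kcal/mol for the barrier in electronic energy above the complex of the two partners at ωB97M-V/def2-TZVP//B3LYP-D3(BJ)/def2-SVP in the gas phase came out 6.0 kcal/mol too high.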